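Start with what sits around the reacting atoms. In `Cl[C:8]#[N+:6][O-:1]` the carbon C8 carries a chlorine and is joined to N6, which in turn carries the negatively charged oxygen O1. In `O=[N+]([O-])/[CH:9]=[CH:3]/C1CC1` the alkene carbon C9 bears the nitro group and its neighbour C3 bears the cyclopropyl ring. The product `O=[N+]([O-])[C@@H:9]1[O:1][N:6]=[C:8](Cl)[C@H:3]1C1CC1` shows where things end up. C8-C3 forms and O1-C9 forms, so a five-membered ring closes with the nitro group next to the ring oxygen and the cyclopropyl group next to the chlorinated carbon. C8-N6 drops to a double bond and C3-C9 drops to a single bond. At the saddle point the reacting atoms form a ring of five atoms.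

How high is the climb to that saddle point, and what does the answer look like when a different kind of energy or a different method is chosen?

A convention comes before any value: unless something else is named, an energy here is an electronic energy at ωB97M-V/def2-TZVP on geometries from B3LYP-D3(BJ)/def2-SVP in the gas phase, and a barrier is counted from the separated molecules. On that footing the calculation finds a barrier in electronic energy above the separated molecules at ωB97M-V/def2-TZVP//B3LYP-D3(BJ)/def2-SVP in the gas phase that comes to 10.3 kcal/mol.

Now the kinds of energy, taken in turn. Zero-point energy is the vibrational energy that a molecule keeps even at absolute zero, and it belongs to every bound structure along the path. With it included, the same saddle point shows a barrier in electronic energy with zero-point energy above the separated molecules at ωB97M-V/def2-TZVP//B3LYP-D3(BJ)/def2-SVP in the gas phase that comes to 11.1 kcal/mol. Next in line is a barrier in enthalpy above the separated molecules at ωB97M-V/def2-TZVP//B3LYP-D3(BJ)/def2-SVP in the gas phase that comes to 10.1 kcal/mol. Then comes the free energy, and here going from electronic energy to free energy (harmonic, 1 atm) at B3LYP-D3(BJ)/def2-SVP in the gas phase raises the barrier, counted from the separated molecules, by 14.6 kcal/mol. Written out as a barrier, this step has a barrier in free energy (harmonic, 1 atm) above the separated molecules at ωB97M-V/def2-TZVP//B3LYP-D3(BJ)/def2-SVP in the gas phase that comes to 24.9 kcal/mol. Treating the low modes differently leaves a barrier in free energy (low modes after Grimme, 1 atm) above the separated molecules at ωB97M-V/def2-TZVP//B3LYP-D3(BJ)/def2-SVP in the gas phase that comes to 24.1 kcal/mol. Changing the standard state while keeping the harmonic treatment yields a barrier in free energy (harmonic, 1 M) above the separated molecules at ωB97M-V/def2-TZVP//B3LYP-D3(BJ)/def2-SVP in the gas phase that comes to 23.0 kcal/mol.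

What do other methods make of the very same geometries? Set side by side, the barrier in electronic energy above the separated molecules in the gas phase, always with the saddle point and the minima on both sides as optimised at B3LYP-D3(BJ)/def2-SVP, comes to 5.0 kcal/mol at B3LYP-D3(BJ)/def2-SVP, 11.6 kcal/mol at B3LYP/6-31G(d), 8.4 kcal/mol at B3LYP-D3(BJ)/def2-TZVP, 5.5 kcal/mol at PBE0-D3(BJ)/def2-SVP and 10.3 kcal/mol at ωB97M-V/def2-TZVP. Against the method that supplied the geometries, in electronic energy in the gas phase, the change from B3LYP-D3(BJ)/def2-SVP to B3LYP/6-31G(d)//B3LYP-D3(BJ)/def2-SVP raises the barrier, counted from the separated molecules, by 6.5 kcal/mol. With the other basis, in electronic energy in the gas phase, the change from B3LYP-D3(BJ)/def2-SVP to B3LYP-D3(BJ)/def2-TZVP//B3LYP-D3(BJ)/def2-SVP raises the barrier, counted from the separated molecules, by 3.3 kcal/mol. For the other functional, in electronic energy in the gas phase, the change from B3LYP-D3(BJ)/def2-SVP to PBE0-D3(BJ)/def2-SVP//B3LYP-D3(BJ)/def2-SVP moves the barrier, counted from the separated molecules, by 0.5 kcal/mol, which counts as about the same.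

That leaves the figure with both free-energy choices changed, and for this cycloaddition it is a barrier in free energy (low modes after Grimme, 1 M) above the separated molecules at ωB97M-V/def2-TZVP//B3LYP-D3(BJ)/def2-SVP in the gas phase that comes to 22.2 kcal/mol.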